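`C[C:2](Cl)=[C:1]=O.FC(F)[CH:8]=[O:3]>>C[C@@:2]1(Cl)[C:1](=O)[O:3][C@H:8]1C(F)F`

`CO[C:2](C)=[C:1]=O.FC(F)[CH:8]=[O:3]>>CO[C@@:2]1(C)[C:1](=O)[O:3][C@@H:8]1C(F)F`

Each of the two reactions drawn here, read from left to right, is a [2+2] cycloaddition of a ketene with a carbonyl compound to a beta-lactone.

Both reactions start from the same aldehyde, difluoroacetaldehyde: its carbonyl carbon C8, double-bonded to O3, carries one hydrogen and a difluoromethyl group. Both ketenes also share their frame, with C2 double-bonded to C1, C1 double-bonded to the ketene oxygen, and a methyl group on C2. The bond changes are the same in both. C2-C8 forms, joining the end carbon of the ketene to the aldehyde carbon. C1-O3 forms, joining the central ketene carbon to the aldehyde oxygen. C2-C1 drops to a single bond, and C8-O3 drops to a single bond. Nothing leaves, and no bond breaks outright. One group is changed, and it is the second substituent on C2: a chlorine atom in the chloro member, and a methoxy group, attached through its oxygen, in the methoxy member. That group sits directly on C2, an atom that gains a bond. Each product is a beta-lactone, a ring of four atoms. The ring runs C2, C1, O3, C8, and C1 keeps its outer carbonyl oxygen. C2 ends up carrying the methyl group and the changed group, and C8 keeps its hydrogen and its difluoromethyl group.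

Every barrier below is computed at B3LYP-D3(BJ)/def2-SVP in the gas phase; no lower barrier is named where the two lie within 1.0 kcal/mol; the zero of both barriers is the separated molecules; no structure is optimised anew for the other kind of energy: geometries and harmonic frequencies are those of B3LYP-D3(BJ)/def2-SVP; a free energy here means 298.15 K and an ideal gas at 1 atm for every molecule; two freely moving molecules have become one body at the saddle point, which trades translation and rotation for vibration, and the free energy counts this trade where the electronic energy does not.

In electronic energy the calculation gives 16.1 kcal/mol for the chloro member and 8.7 kcal/mol for the methoxy member: the two lie 7.4 kcal/mol apart, and the methoxy member has the lower barrier.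

The chloro member's barrier stands at 30.8 kcal/mol and the methoxy member's at 24.1 kcal/mol in free energy: the methoxy member has the lower one, by 6.7 kcal/mol.

The barriers move by +14.7 kcal/mol for the chloro member and by +15.4 kcal/mol for the methoxy member between electronic energy and free energy; the gap, the methoxy member's barrier less the chloro member's, goes from -7.4 kcal/mol to -6.7 kcal/mol: a move of 0.7 kcal/mol.

Taking the counted pairs of the class together, 461 pairs of 357 reactions, barriers move by 14.1 kcal/mol in the median, gaps by 0.3 kcal/mol, each taken without its sign; in eight of ten pairs the gap moves by 0.8 kcal/mol at most; of the 338 pairs whose gap is called in electronic energy, the order is kept in free energy by 325, turned round by none and too close to call for 13; this pair is one of those counted.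

As for a further pair of this class, the estimate of the gap in free energy is the gap in electronic energy, to within 0.8 kcal/mol in eight cases of ten; a barrier by itself moves by 14.1 kcal/mol in the median, at least twice as far as a gap (0.3 kcal/mol); none of these numbers says how accurate the harmonic treatment is.

Here the gap moves by 0.7 kcal/mol and so lies within the 0.8 kcal/mol that eight of ten keep; the order of the two holds, with the methoxy member the lower in electronic energy as in free energy.

How often such an estimate holds was counted on some computed cases of the class; for further cases it may hold less often.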